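What sits on the reacting atoms as drawn? The reaction is `[CH2:6]=[O+:5][O-:9].CC(C)(C)OC(=O)[CH:4]=[CH2:3]>>CC(C)(C)OC(=O)[C@H:4]1[O:9][O:5][CH2:6][CH2:3]1`. In the dipole `[CH2:6]=[O+:5][O-:9]`, C6 carries hydrogens alone, and in the alkene `[CH2:3]=[CH:4]C(=O)OC(C)(C)C`, C3 is a bare methylene end. C4 bears the tert-butoxycarbonyl group. The other member keeps all of this and puts the 3-furyl group on C4, in `[CH2:3]=[CH:4]c1ccoc1`. Two bonds form, C6-C3 and O9-C4. The varied group stands on an atom that gains a bond. The drawn product `CC(C)(C)OC(=O)[C@@H]1CCOO1` holds a five-membered ring with two adjacent oxygens.

What could one say from these structures before any energy is known? The forecaster reasoned that the ester group would lower the empty orbital of the alkene. That should strengthen the main interaction with the high-lying filled orbital of the dipole. The forecaster thought the furan ring would offer no low-lying empty orbital for this. It also expected the effect to be tempered because an oxygen and no carbon ends at the substituted position. The forecaster concluded that the tert-butoxycarbonyl member would have the lower barrier, and it guessed a figure for the gap.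

Barriers are counted from the separated molecules; unless something else is named they are given in electronic energy, in the gas phase, at ωB97M-V/def2-TZVP//B3LYP-D3(BJ)/def2-SVP. The blind forecast that the tert-butoxycarbonyl member would have the lower barrier holds: the barrier in electronic energy above the separated molecules at ωB97M-V/def2-TZVP//B3LYP-D3(BJ)/def2-SVP in the gas phase for the 3-furyl member, -4.2 kcal/mol, is higher than that for the tert-butoxycarbonyl member, -7.2 kcal/mol. On the size of that gap, the blind forecast of 1.5 kcal/mol for the gap by which the tert-butoxycarbonyl member would lie below the other, both barriers taken in electronic energy above the separated molecules at ωB97M-V/def2-TZVP//B3LYP-D3(BJ)/def2-SVP in the gas phase, came out 1.5 kcal/mol too small, which counts as a hit. What separates the two members, stated from one to the other? In the calculation, the barrier in electronic energy above the separated molecules at ωB97M-V/def2-TZVP//B3LYP-D3(BJ)/def2-SVP in the gas phase of the 3-furyl member lies 3.0 kcal/mol above that of the tert-butoxycarbonyl member.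

What has to be known next is what each transition state looks like. The group stands on C4. The bond to ask about next is O9-C4. In the optimised structures, O9-C4 at the transition state of the 3-furyl member, 2.59 Å, is longer than that bond at the transition state of the tert-butoxycarbonyl member, 2.41 Å. And what of the other new bond, C6-C3? C6-C3 at the transition state of the 3-furyl member, 2.47 Å, is longer than that bond at the transition state of the tert-butoxycarbonyl member, 2.40 Å.

Distances leave open how much bonding has been made, and that needs a measure. By bond order is meant the Wiberg bond order in the IAO basis, at B3LYP-D3(BJ)/def2-SVP. On that measure, the mean share of their change in bond order that the two forming bonds have made at the transition state of the tert-butoxycarbonyl member, 16%, and that at the transition state of the 3-furyl member, 15%, are about the same. As to the place on the path, the transition state is early in both members. How evenly do the two new bonds change? The synchronicity at the transition state of the 3-furyl member, 0.77, is smaller than that at the transition state of the tert-butoxycarbonyl member, 0.85. And where does the step end? The reaction energy in electronic energy between the separate, relaxed molecules of the two sides at ωB97M-V/def2-TZVP//B3LYP-D3(BJ)/def2-SVP in the gas phase for the tert-butoxycarbonyl member, -69.1 kcal/mol, and that for the 3-furyl member, -69.3 kcal/mol, are about the same.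

Does the C6-C3 distance go along with the barrier here?

In this pair the lower barrier in electronic energy above the separated molecules at ωB97M-V/def2-TZVP//B3LYP-D3(BJ)/def2-SVP in the gas phase goes with the shorter C6-C3 distance at the transition state.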